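`C/[N:1]=[N+:7](\C)[N-:2]C1CC1.C[C:5]#[CH:4]>>C[N:1]1[N:7](C)[N:2](C2CC2)[C:5](C)=[CH:4]1`

`C/[N:1]=[N+:7](\C)[N-:2]C(=O)C(F)(F)F.C[C:5]#[CH:4]>>C[N:1]1[N:7](C)[N:2](C(=O)C(F)(F)F)[C:5](C)=[CH:4]1`

Taken from left to right as drawn, the one reaction is a 1,3-dipolar cycloaddition of an azimine to an alkyne and so is the other.

Same in the cyclopropyl member and the trifluoroacetyl member: the left-hand side holds the alkyne, triple bond between C4 and C5, and a chain of three nitrogens, N1, N7 and N2. N1 is double-bonded to N7, N7 carries the formal positive charge, N2 the formal negative one. The right-hand side is a single molecule, a five-membered ring of N1, N7, N2, C5 and C4, with no formal charges left. New on the right: N1-C4 forms and N2-C5 forms, and those two bonds close the ring. No pair of bonded atoms on the left is separated on the right. What goes is one bond's worth in two places: N1-N7 drops to a single bond, and C4-C5 drops to a double bond. The one thing changed is the group on N2: a cyclopropyl group in the cyclopropyl member, a trifluoroacetyl group, attached through its carbonyl carbon, in the trifluoroacetyl member. On the left it sits on the negative end of the chain; on the right, on the ring nitrogen bonded to C5. Both times it sits directly on an atom whose bonds change.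

In the solvent model no structure is relaxed again: reactants and products stand as optimised in the gas phase; the four reaction energies are electronic energies, computed at B3LYP-D3(BJ)/def2-SVP; lower means more negative or less positive, and a lower member is named only where the two differ by more than 1.0 kcal/mol; both reaction energies are defined alike: the difference between the separate, relaxed molecules of the two sides, with the left-hand side subtracted.

The cyclopropyl member's reaction energy in the gas phase amounts to -54.8 kcal/mol, the trifluoroacetyl member's to -64.5 kcal/mol; the two differ by 9.7 kcal/mol, with the trifluoroacetyl member the lower.

The cyclopropyl member has a reaction energy of -51.7 kcal/mol in a conductor-like polarizable continuum model of toluene, the trifluoroacetyl member one of -59.2 kcal/mol; the two differ by 7.5 kcal/mol, with the trifluoroacetyl member the lower.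

Subtracting the cyclopropyl member's reaction energy from the trifluoroacetyl member's gives the energy of a formal exchange: the trifluoroacetyl member's reaction forwards, the cyclopropyl member's backwards.

The cyclopropyl member's reaction energy shifts by +3.1 kcal/mol between the gas phase and the conductor-like model of toluene; the trifluoroacetyl member's shifts by +5.3 kcal/mol: the difference goes from -9.7 kcal/mol to -7.5 kcal/mol, a change of 2.2 kcal/mol.

From 377 reactions of this class 570 pairs were formed and counted: signs aside, the median is 3.7 kcal/mol for a reaction energy's shift and 0.8 kcal/mol for a difference's change, and 1.7 kcal/mol bounds the change in eight pairs out of ten; 447 pairs can be ranked in the gas phase, and in the conductor-like model of toluene the ranking is unchanged in 423, reversed in none and lost, as too close, in 24; this pair was itself counted.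

If a further pair from the class is to be judged, carry the difference in the gas phase over unchanged; eight times out of ten the difference in the conductor-like model of toluene lies within 1.7 kcal/mol of that; the ranking is kept in 423 of 447 ranked pairs; the 0.8 kcal/mol of a difference compares with 3.7 kcal/mol for a reaction energy on its own: at least double; what is measured is the change of medium, not the error of the continuum model.

The rule, applied to this pair, misses by 2.2 kcal/mol, outside the 1.7 kcal/mol allowed; and the trifluoroacetyl member keeps the lower reaction energy from the gas phase to the conductor-like model of toluene.

How often such an estimate holds was counted on some computed cases of the class; for further cases it may hold less often.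

On the same geometries the more reliable ωB97M-V/def2-TZVP gives gas-phase reaction energies of -55.4 kcal/mol for the cyclopropyl member and -61.5 kcal/mol for the trifluoroacetyl member.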